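`O=[N+]([O-])c1ccc([C:2]#[N+:3][O-:8])cc1.C[C:1]1=[CH:7]C1`

The ring of atoms where the bonds change has five members: C2, N3 and O8 from one molecule, C1 and C7 from the other. The whole reaction as drawn: `O=[N+]([O-])c1ccc([C:2]#[N+:3][O-:8])cc1.C[C:1]1=[CH:7]C1>>C[C@@:1]12C[C@@H:7]1[C:2](c1ccc([N+](=O)[O-])cc1)=[N:3][O:8]2`.

First molecule: `O=[N+]([O-])c1ccc([C:2]#[N+:3][O-:8])cc1`, a nitrile oxide on a benzene ring. C2 is the nitrile carbon and carries the ring directly. N3 sits between C2 and O8, with a formal plus charge on N3 and a formal minus charge on O8. A nitro group stands para to C2 on the benzene ring, outside the five reacting atoms.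

Second molecule: `C[C:1]1=[CH:7]C1`, a cyclopropene, so a three-membered carbon ring with its double bond between C1 and C7. C1 carries the methyl group and has no hydrogen. C7 carries one hydrogen. The third ring corner is an unlabelled methylene, joined to both C1 and C7.

What happens at these atoms, all in the same step: C2-C7 forms, O8-C1 forms, C7-C1 drops to a single bond, and C2-N3 goes from a triple bond to a double bond. Two new bonds in all. The nitrile carbon ends up on the hydrogen-bearing alkene carbon, and the oxygen on the methyl-bearing one.

Product: `C[C@@:1]12C[C@@H:7]1[C:2](c1ccc([N+](=O)[O-])cc1)=[N:3][O:8]2`. Its five-membered ring holds C1, C7, C2, N3 and O8, and it shares C1 and C7 with the surviving three-membered ring, so the skeleton is bicyclic. The formal charges on N3 and O8 are gone. The nitrophenyl group stays on C2, with the nitro group still para. The methyl group stays on C1, now the ring carbon bearing O8. The methylene still bridges C1 and C7, and C7 keeps its hydrogen.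

This reaction's class has a card, which rests on 54 reactions of our own computing; each is, as drawn, a 1,3-dipolar cycloaddition of a nitrile oxide to an alkene, and has a path that joins its two ends; all of them pair a nitrile oxide with a cyclopropene. A barrier counts from the separated molecules; all energies are electronic, at ωB97M-V/def2-TZVP//B3LYP-D3(BJ)/def2-SVP in the gas phase. Eight of ten barriers of the card lie between 8.6 kcal/mol and 12.7 kcal/mol; the median is 9.7 kcal/mol. Tried on its own members, each left out in turn, the median of the others misses the calculated barrier by 1.4 kcal/mol on the mean; 70% of these estimates lie within two kcal/mol. Made without this reaction, the estimate is 9.7 kcal/mol. The calculation gives a barrier of 9.2 kcal/mol. Among the card's barriers this one lies inside the span that holds eight of ten. The estimate came out 0.5 kcal/mol too high, a miss smaller than the card's mean error of 1.4 kcal/mol. At the saddle point, C2-C7 measures 2.26 Å to 2.31 Å in eight of ten of the card's reactions, 2.28 Å by the card's estimate and 2.29 Å in the calculation; O8-C1 measures 2.35 Å to 2.52 Å in eight of ten of the card's reactions, 2.43 Å by the card's estimate and 2.49 Å in the calculation. The saddle point is early, judged by how far the bond changes have come.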